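`N#Cc1cccc([C@@H:4]([CH:2]=[CH2:6])[S:8][C:5]#[N:9])c1`

Start with C4. It carries a hydrogen, the sulfur S8 of a thiocyanate group, an aryl ring with a cyano group in the meta position, and a vinyl group. C2 is the inner carbon of that vinyl group, and C6 is its methylene end. At the other end of the thiocyanate group, past C5, sits N9. The reaction as drawn is `N#Cc1cccc([C@@H:4]([CH:2]=[CH2:6])[S:8][C:5]#[N:9])c1>>N#Cc1cccc(/[CH:4]=[CH:2]/[CH2:6][N:9]=[C:5]=[S:8])c1`.

As drawn, from left to right, this step is a [3,3]-sigmatropic rearrangement of an allylic cyanate or thiocyanate to an isocyanate or isothiocyanate. Reading the two sides against each other, the N9-C6 bond forms and the S8-C4 bond breaks. The C4-C2 bond rises to a double bond, C2-C6 drops to a single bond, C5-S8 rises to a double bond, and C5-N9 drops from a triple to a double bond. The reacting atoms form a ring of six atoms at the transition state.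

From the structures one would expect the benzylic position to help, since partial charge or radical character at C4 should spread into the ring. The forecaster thought the cyano group would temper that help without removing it. It expected the carbon-sulfur bond to be long and weak and the nitrogen end to be ready for its new bond. The barrier should then sit under that of an all-carbon shift. Organising the ring and stretching the carbon-sulfur bond should still cost energy. The forecaster reasoned that an isothiocyanate should be more stable than its thiocyanate. It also expected conjugation of the new C4-C2 double bond with the aryl ring to pay off. A more substituted product alkene should add to this, and the step should run clearly downhill.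

The first question is the height of the climb. Unless something else is named, barriers are counted from the reactant at its lowest located minimum and given in electronic energy, in the gas phase, at ωB97M-V/def2-TZVP//B3LYP-D3(BJ)/def2-SVP. The calculation gives a barrier that comes to 22.5 kcal/mol above the reactant at its lowest located minimum, in electronic energy at ωB97M-V/def2-TZVP//B3LYP-D3(BJ)/def2-SVP in the gas phase. The blind forecast of 24.0 kcal/mol for the barrier in electronic energy above the reactant at its lowest located minimum at ωB97M-V/def2-TZVP//B3LYP-D3(BJ)/def2-SVP in the gas phase lies 1.5 kcal/mol over the calculated value and counts as a hit.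

Now the kinds of energy, one at a time. Zero-point energy brings a barrier that comes to 22.2 kcal/mol above the reactant at its lowest located minimum, in electronic energy with zero-point energy at ωB97M-V/def2-TZVP//B3LYP-D3(BJ)/def2-SVP in the gas phase. The enthalpy of activation is the heat content of the saddle point minus that of the reactant, with zero-point and thermal terms included. Here it stands as a barrier that comes to 21.7 kcal/mol above the reactant at its lowest located minimum, in enthalpy at ωB97M-V/def2-TZVP//B3LYP-D3(BJ)/def2-SVP in the gas phase. Free energy comes next, with a barrier that comes to 23.0 kcal/mol above the reactant at its lowest located minimum, in free energy (harmonic, 1 atm) at ωB97M-V/def2-TZVP//B3LYP-D3(BJ)/def2-SVP in the gas phase. Handling the low modes after Grimme gives a barrier that comes to 22.8 kcal/mol above the reactant at its lowest located minimum, in free energy (low modes after Grimme, 1 atm) at ωB97M-V/def2-TZVP//B3LYP-D3(BJ)/def2-SVP in the gas phase. Changing the standard state gives a barrier that comes to 22.8 kcal/mol above the reactant at its lowest located minimum, in free energy (low modes after Grimme, 1 M) at ωB97M-V/def2-TZVP//B3LYP-D3(BJ)/def2-SVP in the gas phase, and the harmonic treatment there gives a barrier that comes to 23.0 kcal/mol above the reactant at its lowest located minimum, in free energy (harmonic, 1 M) at ωB97M-V/def2-TZVP//B3LYP-D3(BJ)/def2-SVP in the gas phase.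

Now keep the geometries and change the method. Keeping the structures of the saddle point and of the minima on both sides as B3LYP-D3(BJ)/def2-SVP gave them, the barrier in electronic energy above the reactant at its lowest located minimum in the gas phase is 12.5 kcal/mol at B3LYP-D3(BJ)/def2-SVP, 11.6 kcal/mol at B3LYP/6-31G(d), 21.3 kcal/mol at M06-2X/def2-TZVP, 16.0 kcal/mol at PBE0-D3(BJ)/def2-SVP and 22.5 kcal/mol at ωB97M-V/def2-TZVP. Taking the methods in turn, from B3LYP-D3(BJ)/def2-SVP to B3LYP/6-31G(d)//B3LYP-D3(BJ)/def2-SVP the barrier, counted from the reactant at its lowest located minimum, moves by 0.9 kcal/mol: the two values count as about the same; both barriers are in electronic energy in the gas phase. Next, from B3LYP-D3(BJ)/def2-SVP to PBE0-D3(BJ)/def2-SVP//B3LYP-D3(BJ)/def2-SVP the barrier, counted from the reactant at its lowest located minimum, rises by 3.5 kcal/mol; both barriers are in electronic energy in the gas phase. Then, from B3LYP-D3(BJ)/def2-SVP to M06-2X/def2-TZVP//B3LYP-D3(BJ)/def2-SVP the barrier, counted from the reactant at its lowest located minimum, rises by 8.8 kcal/mol; both barriers are in electronic energy in the gas phase.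

Continuum solvent comes last. At B3LYP-D3(BJ)/def2-SVP, in electronic energy, a conductor-like polarizable continuum model of toluene in place of the gas phase moves the barrier, counted from the reactant at its lowest located minimum, by 0.5 kcal/mol: the two values count as about the same, and at B3LYP-D3(BJ)/def2-SVP, in electronic energy, the SMD (solvation model based on density) continuum model of toluene in place of the gas phase lowers the barrier, counted from the reactant at its lowest located minimum, by 1.7 kcal/mol. For the second solvent, at B3LYP-D3(BJ)/def2-SVP, in electronic energy, a conductor-like polarizable continuum model of acetonitrile in place of the gas phase lowers the barrier, counted from the reactant at its lowest located minimum, by 1.1 kcal/mol, and at B3LYP-D3(BJ)/def2-SVP, in electronic energy, the SMD (solvation model based on density) continuum model of acetonitrile in place of the gas phase lowers the barrier, counted from the reactant at its lowest located minimum, by 2.4 kcal/mol.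

Now for where the step leads. The step ends with a reaction energy that comes to -7.5 kcal/mol between the minima at the two ends of the path, in electronic energy at ωB97M-V/def2-TZVP//B3LYP-D3(BJ)/def2-SVP in the gas phase. It also shows a reaction energy that comes to -8.7 kcal/mol between the reactant and the product, each at its lowest located minimum, in electronic energy at ωB97M-V/def2-TZVP//B3LYP-D3(BJ)/def2-SVP in the gas phase. The path carries a reaction energy that comes to -16.5 kcal/mol between the minima at the two ends of the path, in electronic energy at B3LYP-D3(BJ)/def2-SVP in the gas phase. The blind forecast of -13.0 kcal/mol for the reaction energy in electronic energy between the reactant and the product, each at its lowest located minimum at ωB97M-V/def2-TZVP//B3LYP-D3(BJ)/def2-SVP in the gas phase lies 4.3 kcal/mol under the calculated value.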